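`[CH2:9]=[S+:2][O-:7].FC(F)(F)[C:6]#[CH:1]>>FC(F)(F)[C:6]1=[CH:1][O:7][S:2][CH2:9]1`

`[CH2:9]=[S+:2][O-:7].CC(=O)c1ccc([C:6]#[CH:1])cc1>>CC(=O)c1ccc([C:6]2=[CH:1][O:7][S:2][CH2:9]2)cc1`

The two reactions drawn here belong to one class: read from left to right, each is a 1,3-dipolar cycloaddition of a sulfine (a thiocarbonyl oxide) to an alkyne.

Both reactions start from the same sulfine, `[CH2:9]=[S+:2][O-:7]`. Its methylene carbon, C9, is double-bonded to sulfur S2, which carries a formal positive charge and is also bonded to oxygen O7, which carries a formal negative charge. Both partners are terminal alkynes: C1 carries a hydrogen and is triple-bonded to C6, and C6 carries the group that differs. In the trifluoromethyl member that group is a carbon with three fluorines on it. In the 4-acetylphenyl member it is a benzene ring with an acetyl group at the ring position opposite the alkyne.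

In both reactions, two new bonds form: C9-C6 at one end of the alkyne and O7-C1 at the other. No bond breaks as drawn. C9-S2 drops to a single bond, and C6-C1 goes from a triple bond to a double bond. The changed group sits directly on a reacting atom, C6, which gains the bond to C9. Each product is a five-membered ring running C6, C1, O7, S2, C9, with the changed group still on C6: `FC(F)(F)C1=COSC1` for the trifluoromethyl member and `CC(=O)c1ccc(C2=COSC2)cc1` for the 4-acetylphenyl member.

Which barrier is the lower is said only for gaps over 1.0 kcal/mol; all barriers here come from one level, B3LYP-D3(BJ)/def2-SVP, in the gas phase; for either member a barrier is the height above the separated molecules; the geometries come from B3LYP-D3(BJ)/def2-SVP for both kinds of energy, the harmonic frequencies from the same level; for the free energies every molecule counts as an ideal gas at 1 atm and 298.15 K; at the saddle point the two molecules move as one: of two molecules' translation and rotation only one molecule's is left, and the free energy counts that loss where the electronic energy does not.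

In electronic energy one finds a barrier of 7.9 kcal/mol for the trifluoromethyl member and of 12.9 kcal/mol for the 4-acetylphenyl member: the two lie 5.0 kcal/mol apart, and the trifluoromethyl member has the lower barrier.

The barriers in free energy are 20.6 kcal/mol for the trifluoromethyl member and 25.8 kcal/mol for the 4-acetylphenyl member; the gap is 5.2 kcal/mol, and the lower barrier is the trifluoromethyl member's.

The change from electronic energy to free energy moves the trifluoromethyl member's barrier by +12.7 kcal/mol and the 4-acetylphenyl member's by +12.9 kcal/mol; the 4-acetylphenyl member's barrier less the trifluoromethyl member's makes a gap of +5.0 kcal/mol before the change and of +5.2 kcal/mol after, a move of 0.2 kcal/mol.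

For the 562 pairs counted in this class, which 457 reactions make up, barriers move by 13.5 kcal/mol in the median, gaps by 0.4 kcal/mol, each taken without its sign; in eight of ten pairs the gap moves by 0.7 kcal/mol at most; 276 of the pairs have a gap that is called in electronic energy: in free energy the order is kept in 221 of these, turned round in none and too close to call in 55; this pair is among those counted.

Should a further pair of this class come up, what the gap is in electronic energy serves as the estimate in free energy, and eight of ten stay within 0.7 kcal/mol of that; the barriers themselves move at least twice as far: 13.5 kcal/mol in the median against 0.4 kcal/mol; how true the harmonic treatment is lies outside these numbers.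

This pair's gap moves by 0.2 kcal/mol, within the allowance of 0.7 kcal/mol; and the order stands: the lower barrier is the trifluoromethyl member's in electronic energy and in free energy.

How often such an estimate holds was counted on some computed cases of the class; for further cases it may hold less often.

Oxidised sulfur needs a larger basis than def2-SVP. Outside that comparison, on the same geometries, the more reliable ωB97M-V/def2-TZVP gives electronic barriers of 17.8 kcal/mol for the trifluoromethyl member and 23.4 kcal/mol for the 4-acetylphenyl member.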